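`CS[c:5]1o[cH:6][cH:8][cH:2]1.Clc1ccccc1[CH:9]=[O:1]`

Question: what is the barrier of the step below, and how does its value depend on the way it is counted? The bonds to be made are C6-C9 and C5-O1, in `CS[c:5]1o[cH:6][cH:8][cH:2]1.Clc1ccccc1[CH:9]=[O:1]>>CS[C@:5]12O[C@H:6]([CH:8]=[CH:2]1)[C@@H:9](c1ccccc1Cl)[O:1]2`. In the same step C9-O1 drops to a single bond, C6-C8 and C2-C5 each drop to a single bond, and C8-C2 rises to a double bond. As drawn, from left to right, this step is a hetero-Diels-Alder reaction of a diene with a heterodienophile. C5 carries the sulfur substituent and C9 carries the chlorinated benzene ring. The transition state is exo, and its reacting atoms form a ring.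

How high does this saddle point stand? How does that height respond to a change in the kind of energy? And from which starting point is it counted?

Unless something else is named, barriers are counted from the separated molecules and given in electronic energy, in the gas phase, at ωB97M-V/def2-TZVP//B3LYP-D3(BJ)/def2-SVP. The calculation arrives at a barrier of 19.9 kcal/mol at ωB97M-V/def2-TZVP//B3LYP-D3(BJ)/def2-SVP in the gas phase, in electronic energy, above the separated molecules. Zero-point energy is the vibrational energy that every molecule retains in its lowest vibrational state. With this term included, the step has a barrier of 21.2 kcal/mol at ωB97M-V/def2-TZVP//B3LYP-D3(BJ)/def2-SVP in the gas phase, in electronic energy with zero-point energy, above the separated molecules. Enthalpy comes next, with a barrier of 20.5 kcal/mol at ωB97M-V/def2-TZVP//B3LYP-D3(BJ)/def2-SVP in the gas phase, in enthalpy, above the separated molecules. For free energy the step shows a barrier of 35.2 kcal/mol at ωB97M-V/def2-TZVP//B3LYP-D3(BJ)/def2-SVP in the gas phase, in free energy (harmonic, 1 atm), above the separated molecules. The treatment of low modes then gives a barrier of 36.0 kcal/mol at ωB97M-V/def2-TZVP//B3LYP-D3(BJ)/def2-SVP in the gas phase, in free energy (low modes after Grimme, 1 atm), above the separated molecules. The standard state comes next, and with it the step has a barrier of 34.1 kcal/mol at ωB97M-V/def2-TZVP//B3LYP-D3(BJ)/def2-SVP in the gas phase, in free energy (low modes after Grimme, 1 M), above the separated molecules.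

So far every count began at the separated molecules. The partners also form a complex at the reactant end of the path, and this minimum is a starting point of its own. From it the calculation reaches a barrier of 28.4 kcal/mol at ωB97M-V/def2-TZVP//B3LYP-D3(BJ)/def2-SVP in the gas phase, in electronic energy, above the complex of the two partners. The same zero carries a barrier of 30.1 kcal/mol at ωB97M-V/def2-TZVP//B3LYP-D3(BJ)/def2-SVP in the gas phase, in free energy (low modes after Grimme, 1 M), above the complex of the two partners. Counted from the complex of the two partners the barrier in electronic energy at B3LYP-D3(BJ)/def2-SVP in the gas phase is 11.9 kcal/mol higher than counted from the separated molecules. One caution: in a basis of this size each partner borrows the other's basis functions once the two are close, which lowers the complex and the transition state by a few kcal/mol against the separated molecules (basis-set superposition).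

Where does the step lead? The step carries an 18.8 kcal/mol reaction energy at B3LYP-D3(BJ)/def2-SVP in the gas phase, in electronic energy, between the minima at the two ends of the path. It also has a 9.7 kcal/mol reaction energy at ωB97M-V/def2-TZVP//B3LYP-D3(BJ)/def2-SVP in the gas phase, in electronic energy, between the minima at the two ends of the path.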